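The 4-fluorophenyl member is `C[C:2]1=[CH:5][CH2:6][S:3](=O)(=O)[CH2:10][CH:1]=[C:8]1c1ccc(F)cc1>>C/[C:2]([CH:5]=[CH2:6])=[C:8](\c1ccc(F)cc1)[CH:1]=[CH2:10].O=[S:3]=O`, and the cyano member is `C[C:2]1=[CH:5][CH2:6][S:3](=O)(=O)[CH2:10][CH:1]=[C:8]1C#N>>C/[C:2]([CH:5]=[CH2:6])=[C:8](\C#N)[CH:1]=[CH2:10].O=[S:3]=O`.

Taken from left to right as drawn, the one reaction is a cheletropic loss of sulfur dioxide from a 2,7-dihydrothiepine 1,1-dioxide to a hexa-1,3,5-triene whose middle double bond is cis along the chain and so is the other.

The single change between the two structures is the group on C8: the 4-fluorophenyl member carries a 4-fluorophenyl group there, the cyano member a cyano group. On the left-hand side of each reaction stands one molecule, with a seven-membered ring of six carbon atoms and one sulfur atom. Running round that ring from sulfur, the atoms are S3, C6, C5, C2, C8, C1 and C10; S3 carries two oxygen atoms, C2 carries a methyl group, and the ring holds double bonds at C5-C2 and C8-C1. On the right-hand side of each reaction stand two molecules: an open chain of six carbon atoms, running C10, C1, C8, C2, C5, C6, and sulfur dioxide, which contains S3. C6-S3 and C10-S3 break, and the ring is open. C6-C5, C2-C8 and C1-C10 each rise to a double bond, and C5-C2 and C8-C1 each drop to a single bond. The changed group stands on C8 on both sides, and C8 is itself an atom whose bonds change: on the left-hand side it is an end of the double bond C8-C1, on the right-hand side an end of the double bond C2-C8. C8 has no bond to S3; C1 stands between C8 and C10, and C2 and C5 stand between C8 and C6.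

The four reaction energies are electronic energies, computed for the gas phase; lower means further towards the negative; at 1.0 kcal/mol or less apart, two reaction energies are too close to call; reactants and products keep the structures optimised at B3LYP-D3(BJ)/def2-SVP, at whichever level their energy is computed; either member's reaction energy is a difference between the separate, relaxed molecules of the two sides: right-hand side less left-hand side.

At B3LYP-D3(BJ)/def2-SVP, 16.6 kcal/mol is computed as the reaction energy of the 4-fluorophenyl member, 10.4 kcal/mol as that of the cyano member: a difference of 6.2 kcal/mol, and the cyano member lies lower.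

For the reaction energy at B3LYP-D3(BJ)/def2-TZVP the calculation returns 19.9 kcal/mol for the 4-fluorophenyl member and 14.1 kcal/mol for the cyano member: a difference of 5.8 kcal/mol, and the cyano member lies lower.

The cyano member's reaction energy less the 4-fluorophenyl member's equals the energy of an exchange on paper, in which the cyano member's reaction runs forwards and the 4-fluorophenyl member's backwards.

The 4-fluorophenyl member's reaction energy shifts by +3.3 kcal/mol between B3LYP-D3(BJ)/def2-SVP and B3LYP-D3(BJ)/def2-TZVP; the cyano member's shifts by +3.7 kcal/mol; the difference between the two changes by 0.4 kcal/mol, from -6.2 kcal/mol to -5.8 kcal/mol.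

In this class, where 128 pairs of 92 reactions are counted, 0.4 kcal/mol is the median size of a difference's change, 3.4 kcal/mol that of a reaction energy's shift; in eight pairs out of ten the change is 0.8 kcal/mol or less; 82 pairs can be ranked at B3LYP-D3(BJ)/def2-SVP, and at B3LYP-D3(BJ)/def2-TZVP the ranking is unchanged in 71, reversed in none and lost, as too close, in 11; this pair was itself counted.

Given a further pair from this class, the difference at B3LYP-D3(BJ)/def2-TZVP can be put equal to the one at B3LYP-D3(BJ)/def2-SVP, a rule that is off by 0.8 kcal/mol or less eight times out of ten; in 71 of the 82 ranked pairs the lower member stays the same; for a single reaction energy the median shift is 3.4 kcal/mol, two times the difference's 0.4 kcal/mol or more; the 0.8 kcal/mol reflects how the differences scatter, not how accurate either level is.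

This pair: a change of 0.4 kcal/mol in the difference, within the 0.8 kcal/mol that covers eight pairs in ten; the ranking is the same both times: the cyano member lies lower at B3LYP-D3(BJ)/def2-SVP and at B3LYP-D3(BJ)/def2-TZVP.

How often such an estimate holds was counted on some computed cases of the class; for further cases it may hold less often.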